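`C[O:6][C:4](=O)N[N:9]=[C:3](N)N`

Of the bonds C4-N9, C3-O6 and C4-O6, which have to be made and which broken in `C[O:6][C:4](=O)N[N:9]=[C:3](N)N>>C[O:6][C:3](N)(N)[N:9]1N[C:4]1=O`? In this step a carbon-nitrogen bond forms, a carbon-oxygen bond forms, a carbon-oxygen bond breaks and a carbon-nitrogen double bond becomes a single bond; the steps of its class, steps that start from one molecule, taken from a public data set and computed anew, all share this pattern of bonds between the same elements. In the steps of one class the same bonds change and the same ones share an atom; the members have at most 9 non-hydrogen atoms.

What is the starting molecule? It is one open chain. Its methoxy group is bonded through O6 to the carbonyl carbon C4, and C4 also carries the carbonyl oxygen and a nitrogen bearing one hydrogen. That nitrogen is bonded to N9, and N9 is doubly bonded to C3, which bears two amino groups.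

Which atoms exchange partners? The methoxy group changes carbon: C4-O6 breaks and C3-O6 forms. C4-N9 forms between the carbonyl carbon and the doubly bonded nitrogen, and C3-N9 drops to a single bond.

How do the reacting atoms stand at the saddle point? C3, N9, C4 and O6 form a ring of four atoms.

What is new in the product? It has a ring of three atoms, made of C4, N9 and the nitrogen bearing one hydrogen. C4 is now a carbonyl carbon within that ring. C3 now bears the methoxy oxygen, both amino groups and N9, all by single bonds.

One level throughout, B3LYP-D3(BJ)/def2-SVP, gas phase, geometries and harmonic frequencies included; in this class one molecule passes through the saddle point; each barrier is taken from the minimum at the reactant end of the path. A barrier with zero-point energy is the electronic barrier plus the change in the energy that vibrations retain at absolute zero. A correction of -3.0 kcal/mol leads from this step's barrier of 82.0 kcal/mol in electronic energy to 79.0 kcal/mol with zero-point energy. The class is counted over 64 steps: their median correction is -2.2 kcal/mol, and four in five of them fall between -3.2 kcal/mol and -1.3 kcal/mol; the step told here lies inside that range. For a further step of the class: its electronic barrier less 2.2 kcal/mol, margin 1.0 kcal/mol: enough in at least four of five counted steps. For this step the median correction gives 79.8 kcal/mol, the computed barrier 79.0 kcal/mol: a gap of 0.8 kcal/mol, inside the margin.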